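Draw the two alkynes side by side, `O=[N+]([O-])c1cccc([C:3]#[C:8]c2ccccc2)c1` and `CC(C)(C)[C:3]#[C:8]c1ccccc1`, and the reacting part looks the same. Each has a triple bond between C3 and C8, each has a phenyl ring on C8, and each meets the same carbene, `[F:7][C:1][F:5]`, whose carbon is C1 and which carries two fluorines. The one change is the group on C3: a 3-nitrophenyl ring in one member, a tert-butyl group in the other. That puts the varied group directly on an atom that gains a bond, with the nitro group itself further off on its ring. On the way to the product, a difluorocyclopropene, C1-C3 and C1-C8 form and a ring closes, while C3-C8 drops to a double bond.

From the structures alone, the forecaster reasoned that the carbene would act as an electrophile and draw on the electrons of the triple bond. The nitro group should pull electron density out of its ring and through it out of the triple bond. The tert-butyl group should push electron density into C3. Its size should count against it near C3, but the forecaster judged that cost to be partial. The forecaster concluded that the tert-butyl member would have the lower barrier, with the gap trimmed by that cost.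

What follows is electronic energy at ωB97M-V/def2-TZVP on geometries from B3LYP-D3(BJ)/def2-SVP in the gas phase wherever nothing else is named, with each barrier counted from the separated molecules. The blind forecast that the tert-butyl member would have the lower barrier holds: the barrier in electronic energy above the separated molecules at ωB97M-V/def2-TZVP//B3LYP-D3(BJ)/def2-SVP in the gas phase for the tert-butyl member, 3.7 kcal/mol, is lower than that for the 3-nitrophenyl member, 6.4 kcal/mol. In the calculation, the barrier in electronic energy above the separated molecules at ωB97M-V/def2-TZVP//B3LYP-D3(BJ)/def2-SVP in the gas phase of the tert-butyl member lies 2.7 kcal/mol below that of the 3-nitrophenyl member. The blind forecast of 2.0 kcal/mol for the gap by which the tert-butyl member would lie below the other, both barriers taken in electronic energy above the separated molecules at ωB97M-V/def2-TZVP//B3LYP-D3(BJ)/def2-SVP in the gas phase, came out 0.7 kcal/mol too small, which counts as a hit.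

Now the two transition states. For what comes next, by bond order is meant the Wiberg bond order in the IAO basis, by charge the IAO charge, at B3LYP-D3(BJ)/def2-SVP. The changed group stands on C3. The bond to look at is C1-C3, with C1-C8 beside it. C1-C8 at the transition state of the 3-nitrophenyl member, 2.55 Å, is longer than C1-C3, 2.10 Å. Turning to the other member, C1-C8 at the transition state of the tert-butyl member, 2.52 Å, is longer than C1-C3, 2.09 Å. The transition state is early in both members, and the two members are about the same in the C1-C3 distance, the C1-C8 distance, the charge on C1 and the charge on C3, all at the transition state.

The atom that carries the common phenyl ring is the remaining place to look for a difference. At that carbon, the charge on C8 at the transition state of the tert-butyl member, -0.03 e, is more negative than that at the transition state of the 3-nitrophenyl member, 0.01 e.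

The step ends at the closed ring, with both fluorines on C1. The reaction energy in electronic energy between the separate, relaxed molecules of the two sides at ωB97M-V/def2-TZVP//B3LYP-D3(BJ)/def2-SVP in the gas phase for the 3-nitrophenyl member, -51.7 kcal/mol, and that for the tert-butyl member, -52.7 kcal/mol, are about the same.

A last look at the two barriers leaves the reader to judge how far the effect hangs on the method. The barrier in electronic energy above the separated molecules at B3LYP-D3(BJ)/def2-SVP in the gas phase for the 3-nitrophenyl member, 0.5 kcal/mol, is higher than that for the tert-butyl member, -2.0 kcal/mol.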